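`C[C@@:8]12[N:3]=[N:4][C@@H:2]([N:1]=[N:5]1)[C:6](C)=[CH:7]2>>C[c:8]1[n:3][n:4][cH:2][c:6](C)[cH:7]1.[N:1]#[N:5]`

`CCOC1=[CH:7][C@:8]2(C)[N:3]=[N:4][C@H:2]1[N:1]=[N:5]2>>CCOc1[cH:2][n:4][n:3][c:8](C)[cH:7]1.[N:1]#[N:5]`

The pair shown is made of two reactions of a single class: each time, from left to right as drawn, a retro-Diels-Alder loss of dinitrogen from the bicyclic adduct of an azine and an alkyne.

The methyl member and the ethoxy member share one reacting core. On each left-hand side stands a single bicyclic molecule with bridgeheads C2 and C8, linked by three bridges of two atoms each: N1 and N5, N3 and N4, C6 and C7. On each right-hand side stand two molecules: a six-membered ring of C2, N4, N3, C8, C7 and C6, and dinitrogen made of N1 and N5. Two bonds break in both reactions, C8-N5 and N1-C2. N5-N1 rises to a triple bond. In the ring, C8-N3, C8-C7 and C2-N4 gain double-bond character, and N4-N3 drops to a single bond. The one group that differs stands on C6: the methyl member carries a methyl group there, the ethoxy member an ethoxy group, attached through its oxygen atom. On the left-hand side C6 is bonded to C2, an end of the breaking bond N1-C2, and the group stands next to that atom; C8, the end of C8-N5, lies further off, with C7 between it and C6. On the right-hand side the group stands on C6, a ring carbon next to C2 and C7, and the dinitrogen molecule carries no part of it.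

Structures are not part of the comparison: reactants and products are the gas-phase ones in both media; a difference of 1.0 kcal/mol or less is too close to call; above that, the lower reaction energy is the more negative or less positive one; what is compared throughout is the electronic reaction energy at B3LYP-D3(BJ)/def2-SVP; either member's reaction energy is a difference between the separate, relaxed molecules of the two sides: right-hand side less left-hand side.

In the gas phase the reaction energy of the methyl member is -59.3 kcal/mol and that of the ethoxy member -61.8 kcal/mol; the two differ by 2.5 kcal/mol, with the ethoxy member the lower.

In a conductor-like polarizable continuum model of acetonitrile the methyl member shows a reaction energy of -61.0 kcal/mol, the ethoxy member one of -64.0 kcal/mol; the two differ by 3.0 kcal/mol, with the ethoxy member the lower.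

The difference, the ethoxy member's reaction energy less the methyl member's, is itself a reaction energy: that of a formal exchange, the ethoxy member's reaction run forwards and the methyl member's run backwards.

Putting the conductor-like model of acetonitrile in place of the gas phase shifts the methyl member's reaction energy by -1.7 kcal/mol and the ethoxy member's by -2.2 kcal/mol; the difference between the two changes by 0.5 kcal/mol, from -2.5 kcal/mol to -3.0 kcal/mol.

In this class, where 53 pairs of 42 reactions are counted, the median sizes are 1.8 kcal/mol for the shift of a reaction energy and 0.3 kcal/mol for the change of a difference; in eight pairs out of ten the change stays at 0.5 kcal/mol or less; ranking is possible in the gas phase for 30 pairs: in the conductor-like model of acetonitrile the ranking comes out the same in 28, opposite in none, too close to call in 2; this pair was itself counted for the class.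

Given a further pair from this class, take the difference in the conductor-like model of acetonitrile to be its value in the gas phase: within 0.5 kcal/mol of that value eight times out of ten; the lower member stays the lower in 28 of 30 pairs that can be ranked; single reaction energies are shifted at least twice as much, 1.8 kcal/mol against 0.3 kcal/mol in the median; the counts compare one setting with the other and give no verdict on the continuum model.

This pair: a change of 0.5 kcal/mol in the difference, within the 0.5 kcal/mol that covers eight pairs in ten; and the ethoxy member keeps the lower reaction energy from the gas phase to the conductor-like model of acetonitrile.

How often such an estimate holds was counted on some computed cases of the class; for further cases it may hold less often.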